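How much does it cost to close a ring across this triple bond? I start from the drawing: `O=C(C(F)(F)F)/[CH:1]=[S+:2]/[O-:9].CCOC(=O)C[C:6]#[CH:7]>>CCOC(=O)C[C:6]1=[CH:7][C@H:1](C(=O)C(F)(F)F)[S:2][O:9]1`. As drawn, from left to right, this step is a 1,3-dipolar cycloaddition of a sulfine (a thiocarbonyl oxide) to an alkyne. This sulfine has two forms, and this step starts from the one with the larger group on carbon across from the oxygen; its barrier and reaction energy count from that form alone. I fix the names now: partner A is `O=C(/[CH:1]=[S+:2]/[O-:9])C(F)(F)F`, which bears C1, S2 and O9, and partner B is `[CH:7]#[C:6]CC(=O)OCC`, which bears C6 and C7.

I read the bonds off the structures. C1-C7 forms. O9-C6 forms. I count a ring of five atoms in the product: C1, C7, C6, O9 and S2. C1-S2 drops to a single bond. C7-C6 is drawn triple in partner B and double in the product.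

Next, the groups. C1 carries a hydrogen and a carbonyl group, and that carbonyl bears the trifluoromethyl group. C6 carries a methylene end, and that methylene bears the ester group. C7 carries a hydrogen. S2 is drawn with a positive charge and O9 with a negative one.

Three questions now. Is there a stop on the path? What does the saddle point look like? How high is it?

I take them in turn. The path runs in one stage. At the transition state the carbonyl group on C1 is s-cis to the C1-S2 bond, and the reacting atoms form a ring of five atoms. The optimised structure has 2.16 Å for C1-C7 and 2.19 Å for O9-C6 at the transition state. In the product the ring has C1-C7 at 1.52 Å at the product end of the path and O9-C6 at 1.36 Å.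

How far has each new bond come? I need a measure for that: the charges are IAO charges and the bond orders are of Wiberg's kind, in the IAO basis, at B3LYP-D3(BJ)/def2-SVP. The structure shows C1-C7 with a bond order of 0.37 at the transition state and O9-C6 with a bond order of 0.28. The two forming bonds have made 32% of their change in bond order on average. Where does that leave the saddle point between the two ends? The saddle point is early.

What happens to the charge on C1 and C6 on the way to the saddle point? I read C1 with a charge of -0.44 e at the reactant end of the path, then C1 with a charge of -0.34 e at the transition state. On the other side I read C6 with a charge of -0.02 e at the reactant end of the path, then C6 with a charge of 0.08 e at the transition state.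

Now energy. I fix the convention: the level is ωB97X-D/def2-SVP//B3LYP-D3(BJ)/def2-SVP in the gas phase, the energies are given in electronic energy and a barrier is counted from the complex of the two partners, unless something else is named. How high is the barrier? The calculation gives a 23.3 kcal/mol barrier above the complex of the two partners, in electronic energy at ωB97X-D/def2-SVP//B3LYP-D3(BJ)/def2-SVP in the gas phase. What does it cost to bend the partners into shape? The electronic distortion energy of partner B at B3LYP-D3(BJ)/def2-SVP in the gas phase, 10.3 kcal/mol, is smaller than that of partner A, 13.3 kcal/mol. What do the distorted partners get back from each other? The computed answer is an electronic interaction energy of -16.2 kcal/mol between the two distorted partners at the transition state at B3LYP-D3(BJ)/def2-SVP in the gas phase. Where does the step end? It ends with a reaction energy that comes to -61.0 kcal/mol between the minima at the two ends of the path, in electronic energy at ωB97X-D/def2-SVP//B3LYP-D3(BJ)/def2-SVP in the gas phase. A basis as small as def2-SVP describes oxidised sulfur poorly. With the geometries unchanged, a better level, ωB97M-V/def2-TZVP, gives this step a reaction energy of -47.5 kcal/mol.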